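Start with the groups on and next to the reacting atoms, and read them off this reaction as drawn: `O=[C:6]([N:7]=[N+:9]=[N-:2])[CH2:8]CC(F)(F)F>>[N:2]#[N:9].O=[C:6]=[N:7][CH2:8]CC(F)(F)F`. As drawn, from left to right, this step is a Curtius rearrangement. What sits on C6? Three partners: a doubly bonded oxygen, the methylene carbon C8 and the nitrogen N7. You are looking at an acyl azide, `[N-:2]=[N+:9]=[N:7][C:6](=O)[CH2:8]CC(F)(F)F`. And the azide itself? It is a chain of three nitrogens, N7, N9 and N2, with the formal plus charge on N9 and the formal minus charge on N2. N7 carries no formal charge and is tied to C6 by a single bond. What lies beyond C8? C8 bears two hydrogens and a second methylene carbon, and that carbon bears the trifluoromethyl group.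

Now, which bonds change? Two bonds break: C8-C6, which ties the chain to the carbonyl carbon, and N7-N9, which ties N7 to the rest of the azide chain. One bond forms: C8-N7, between two atoms that are both bonded to C6 in the reactant. C6-N7 rises to a double bond, and N9-N2 rises to a triple bond.

What comes out? N9 and N2 leave as dinitrogen, `N#N`, a neutral molecule of its own. The other product, `O=[C:6]=[N:7][CH2:8]CC(F)(F)F`, is an isocyanate: C6 now bears just the oxygen and N7, each by a double bond, and N7 bears C8. The formal charges are gone.

Electronic energies in the gas phase, barriers from the reactant at its lowest located minimum; both levels on geometries from B3LYP-D3(BJ)/def2-SVP. From B3LYP/def2-SVP to B3LYP-D3(BJ)/def2-SVP this step's barrier goes from 36.8 kcal/mol to 37.0 kcal/mol: by +0.2 kcal/mol. The class's own record, 203 steps computed alike: a median move of +0.3 kcal/mol, eight of ten from -0.2 kcal/mol to +0.6 kcal/mol: this step lies inside that span. Between B3LYP/def2-SVP and B3LYP-D3(BJ)/def2-SVP the class's median move is small, +0.3 kcal/mol: on a next step of this class computed alike it is the allowance that counts: 0.5 kcal/mol around the barrier at B3LYP/def2-SVP with the median added, as in eight of ten or more of these steps. Held against this step: the sum, 37.1 kcal/mol, lies 0.1 kcal/mol from the barrier at B3LYP-D3(BJ)/def2-SVP, 37.0 kcal/mol: inside the allowance. With the geometries unchanged, a better level, ωB97M-V/def2-TZVP, gives this step a barrier of 28.2 kcal/mol.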